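A methylene end and an oxide oxygen flank the positively charged nitrogen of one molecule, and a methyl group and a nitro group sit at the two ends of the carbon-carbon double bond of the other: `C=CC[N+:8](=[CH2:3])[O-:4].C/[CH:6]=[CH:7]/[N+](=O)[O-]>>C=CC[N:8]1[CH2:3][C@H:7]([N+](=O)[O-])[C@@H:6](C)[O:4]1`. As drawn, from left to right, this step is a 1,3-dipolar cycloaddition of a nitrone to an alkene. In `C=CC[N+:8](=[CH2:3])[O-:4]`, N8 carries the formal positive charge and three substituents: the methylene carbon C3, joined to it by a double bond; the oxygen O4, joined by a single bond and carrying the formal negative charge; and an allyl group, whose own carbon-carbon double bond stands unchanged in the product. C3 bears two hydrogens. In `C/[CH:6]=[CH:7]/[N+](=O)[O-]`, the double bond runs between C6 and C7. C6 bears the methyl group and one hydrogen, C7 bears the nitro group and one hydrogen, and the two groups are drawn trans across the double bond. Two bonds form. The new bond C3-C7 links the methylene end to the carbon bearing the nitro group, and the new bond O4-C6 links the oxide oxygen to the carbon bearing the methyl group. C3-N8 drops to a single bond, and C7-C6 drops to a single bond. As drawn, the product has a saturated five-membered ring of three carbons, one nitrogen and one oxygen; N8 and O4 carry no formal charge in it, and C6 and C7 are stereocentres, each drawn with a defined configuration. In the calculation the saddle point is endo, with the reacting atoms C3, C7, C6, O4 and N8 in a ring of five atoms. Barriers from the complex of the two partners, in electronic energy, in the gas phase, on geometries optimised at B3LYP-D3(BJ)/def2-SVP. At B3LYP-D3(BJ)/def2-SVP the saddle point lies 3.0 kcal/mol below the separated molecules and above the complex to which they first bind, 13.7 kcal/mol below them: the barriers here count from that complex. The depth of the complex is no sharp number here: in a double-zeta basis close partners borrow each other's basis functions, and that lowers both the complex and the transition state by a few kcal/mol against the separated molecules. At B3LYP-D3(BJ)/def2-SVP this step's barrier is 10.7 kcal/mol, at B3LYP-D3(BJ)/def2-TZVP 12.9 kcal/mol: a move by +2.2 kcal/mol. Over 386 steps of the class, computed alike, that change has a median of +2.5 kcal/mol; its middle eight tenths run from +1.7 kcal/mol to +3.1 kcal/mol: this step lies inside that span. Add the class's median to a barrier at B3LYP-D3(BJ)/def2-SVP: in eight of ten or more of these steps the sum lay within 0.8 kcal/mol of the barrier at B3LYP-D3(BJ)/def2-TZVP; on a next step of the class allow for as much. For this step the sum is 13.2 kcal/mol and the barrier at B3LYP-D3(BJ)/def2-TZVP 12.9 kcal/mol: 0.3 kcal/mol apart, within the allowance; with nothing added the two barriers lie 2.2 kcal/mol apart; this step is itself among the 386 steps counted.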